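What do the drawn structures say about this step? In `C[C:8]#[C:3][C:6](C)(N)[O:2]C` the carbon C6 carries four different neighbours: a methyl group, an amino group, the methoxy oxygen O2 and the alkyne carbon C3. C3 is triply bonded to C8, and C8 carries a methyl group of its own. In `C[C:8](=[C:3]=[C:6](C)N)[O:2]C` the methoxy group stands on C8, while C6 keeps its methyl and amino groups. The bookkeeping is short. C8-O2 forms. C6-O2 breaks. The triple bond C8-C3 drops to a double bond, and C6-C3 rises to a double bond, so that C3 becomes the middle carbon of an allene. The methoxy group thus moves from one end of a chain of three carbons to the other end, and at the saddle point the reacting atoms O2, C6, C3 and C8 form a ring of four atoms.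

What has to be fixed before any energy means anything? The convention comes next: the level is B3LYP-D3(BJ)/def2-SVP in the gas phase and the energies are given in electronic energy, unless something else is named; a barrier is counted from the minimum at the reactant end of the path.

How high is the saddle point above the reactant, and how far does that number depend on the level that is asked? The saddle point and the minima on both sides were optimised once, and the other levels were evaluated on those structures. For the migration of the methoxy group, on the geometries optimised at B3LYP-D3(BJ)/def2-SVP, the saddle point's and those of the minima on both sides, the barrier in electronic energy above the minimum at the reactant end of the path in the gas phase comes to 51.0 kcal/mol at B3LYP-D3(BJ)/def2-SVP, 61.4 kcal/mol at M06-2X/def2-TZVP and 55.9 kcal/mol at ωB97M-V/def2-TZVP.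

And what does the step yield between its two ends? At the geometry's own level the calculation finds a reaction energy of -9.1 kcal/mol in electronic energy between the minima at the two ends of the path at B3LYP-D3(BJ)/def2-SVP in the gas phase. The next level yields a reaction energy of -4.9 kcal/mol in electronic energy between the minima at the two ends of the path at M06-2X/def2-TZVP//B3LYP-D3(BJ)/def2-SVP in the gas phase. The remaining level has a reaction energy of -5.0 kcal/mol in electronic energy between the minima at the two ends of the path at ωB97M-V/def2-TZVP//B3LYP-D3(BJ)/def2-SVP in the gas phase.

What, then, is the distance of each barrier from that of the geometry's own level? As computed, in electronic energy in the gas phase, the change from B3LYP-D3(BJ)/def2-SVP to M06-2X/def2-TZVP//B3LYP-D3(BJ)/def2-SVP raises the barrier, counted from the minimum at the reactant end of the path, by 10.4 kcal/mol. For the other level, in electronic energy in the gas phase, the change from B3LYP-D3(BJ)/def2-SVP to ωB97M-V/def2-TZVP//B3LYP-D3(BJ)/def2-SVP raises the barrier, counted from the minimum at the reactant end of the path, by 4.9 kcal/mol.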